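`C/[N:1]=[CH:9]\[C:6](C)=[N:7]\C`

Notes to self, ring closure of the diimine. The ring of atoms in which the bonds change is N1, C9, C6 and N7, and at the saddle point these four reacting atoms form a ring of four atoms. The reactant is `C/[N:1]=[CH:9]\[C:6](C)=[N:7]\C`. It is an open chain: N1 is doubly bonded to C9, C9 is singly bonded to C6, and C6 is doubly bonded to N7. Each nitrogen carries a methyl group, C6 carries a methyl group too, and C9 carries a hydrogen. The product is `C[n:1]1[n:7](C)[c:6](C)[cH:9]1`. Here N1 and N7, the two ends of the chain, are joined to each other.

Bookkeeping from the drawings. N7-N1 forms, and it is the only new bond. No bond breaks. The other three bonds of the chain stay in place and only their order shifts. All of this happens in the same step, with the three methyl groups and the hydrogen as onlookers.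

What is open at this point? How high is the barrier for pulling two nitrogen atoms into a bond across such a short chain? How much energy separates the open chain from the closed product? And how does the answer depend on the level that is asked?

Convention for everything below: the level is B3LYP-D3(BJ)/def2-SVP in the gas phase and the energies are given in electronic energy, unless something else is named; a barrier is counted from the minimum at the reactant end of the path. The saddle point and the minima on both sides were optimised at that level, and every other level is a single point on those geometries.

Start with the geometry's own level. For the climb the calculation finds a 64.8 kcal/mol barrier in electronic energy above the minimum at the reactant end of the path at B3LYP-D3(BJ)/def2-SVP in the gas phase. The closed product comes with a reaction energy of 36.2 kcal/mol in electronic energy between the minima at the two ends of the path at B3LYP-D3(BJ)/def2-SVP in the gas phase.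

Next, the same name with the dispersion term left off. The climb is then a 65.4 kcal/mol barrier in electronic energy above the minimum at the reactant end of the path at B3LYP/def2-SVP//B3LYP-D3(BJ)/def2-SVP in the gas phase. On what the term does, at B3LYP-D3(BJ)/def2-SVP, in electronic energy, the D3(BJ) dispersion term moves the barrier, counted from the minimum at the reactant end of the path, by 0.5 kcal/mol, which counts as about the same. The two ends of the path are separated by a reaction energy of 36.1 kcal/mol in electronic energy between the minima at the two ends of the path at B3LYP/def2-SVP//B3LYP-D3(BJ)/def2-SVP in the gas phase.

Then the third level in the set. Its single points yield a 67.7 kcal/mol barrier in electronic energy above the minimum at the reactant end of the path at M06-2X/def2-TZVP//B3LYP-D3(BJ)/def2-SVP in the gas phase. For the ring closure as a whole they yield a reaction energy of 35.2 kcal/mol in electronic energy between the minima at the two ends of the path at M06-2X/def2-TZVP//B3LYP-D3(BJ)/def2-SVP in the gas phase. As for the shift against the geometry's own level, going from B3LYP-D3(BJ)/def2-SVP to M06-2X/def2-TZVP//B3LYP-D3(BJ)/def2-SVP, in electronic energy in the gas phase, raises the barrier, counted from the minimum at the reactant end of the path, by 2.9 kcal/mol.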